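`N#Cc1cccc([C:5](=[O:2])[CH2:7][SiH3:1])c1`

The silyl group Si1 sits on the methylene carbon C7 in `N#Cc1cccc([C:5](=[O:2])[CH2:7][SiH3:1])c1>>N#Cc1cccc([C:5]([O:2][SiH3:1])=[CH2:7])c1`. C7 is joined to the carbonyl carbon C5, which carries O2 and a benzene ring, and the cyano group sits on that ring, meta to C5. On the right, Si1 sits on O2 and C5 stands double-bonded to C7. Si1-O2 forms and Si1-C7 breaks, while C5-O2 drops to a single bond and C7-C5 rises to a double bond. As drawn, from left to right, this step is a 1,3-shift of a silyl group from carbon to oxygen.

What would one expect from these structures alone? The forecaster reasoned that the oxygen lone pair should be the natural nucleophile to start the process. It thought that silicon should tolerate five-coordination well. The forecaster judged that a free carbanion at C7 would be too costly, and that a free silyl cation would be too. The forecaster concluded that the shift should run in one stage through one transition state. It expected Si1-O2 to change ahead of Si1-C7, with the silicon-carbon bond lengthening in response to the attack of O2. The forecaster argued that silicon could hold both partners at once, so that the transition state should sit midway. It reasoned that stretching the strong silicon-carbon bond should raise the barrier, and that the strong silicon-oxygen bond should keep the transition state from being extreme.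

The calculation traces the atoms along the path from the reactant end. Unless something else is named, an energy here is an electronic energy at B3LYP-D3(BJ)/def2-SVP in the gas phase and a barrier is counted from the minimum at the reactant end of the path. The bond orders are of Wiberg's kind, in the IAO basis and the charges are IAO charges.

Where do Si1, O2 and C7 stand near the start of the stretch? The point at 2% of the stretch of the path in which the bonds change has an electronic energy at B3LYP-D3(BJ)/def2-SVP in the gas phase of 7.6 kcal/mol above the minimum at the reactant end of the path, with 2.53 Å for Si1-O2 (bond order 0.07), 1.93 Å for Si1-C7 (0.86).

In how many stages do the bonds change? The blind forecast that the path would run in one stage holds: along the path the bonds change in one stage.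

And do Si1-O2 and Si1-C7 change together or one after the other? The forecast that Si1-O2 would change before Si1-C7 along the path stays open: the calculation does not settle it. Si1-O2 is half changed at 58% of the stretch of the path in which the bonds change, and Si1-C7 is half changed at 60% of that stretch.

Where does the transition state lie? 62% of that stretch lies before the transition state. Si1, O2 and C7 are the atoms to look at there. The point at 62% of the stretch of the path in which the bonds change has an electronic energy at B3LYP-D3(BJ)/def2-SVP in the gas phase of 31.0 kcal/mol above the minimum at the reactant end of the path, with 1.93 Å for Si1-O2 (bond order 0.44), 2.25 Å for Si1-C7 (0.42). The blind forecast that the transition state would be central holds: the two forming and breaking bonds have made 55% of their change in bond order at the transition state, on average: by that measure (under 40% early, over 60% late) it is central; where it lies on the way, in per cent of the stretch, is another measure.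

How high is the climb? The calculation gives a 27.1 kcal/mol barrier at ωB97M-V/def2-TZVP//B3LYP-D3(BJ)/def2-SVP in the gas phase, in electronic energy, above the minimum at the reactant end of the path. Beside it stands a 31.0 kcal/mol barrier at B3LYP-D3(BJ)/def2-SVP in the gas phase, in electronic energy, above the minimum at the reactant end of the path. The blind forecast of 33.0 kcal/mol for the barrier in electronic energy above the minimum at the reactant end of the path at B3LYP-D3(BJ)/def2-SVP in the gas phase proved 2.0 kcal/mol too high, which counts as a hit.

The path goes on beyond the point at 62% of the stretch of the path in which the bonds change: the energy there is still 36.3 kcal/mol above the minimum at the product end of the path. Overall the step has a reaction energy of -5.3 kcal/mol at B3LYP-D3(BJ)/def2-SVP in the gas phase, in electronic energy, between the minima at the two ends of the path.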